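I begin with what the forecaster had. It could see the structures, the bonds that change, the level and the medium. It could see no number from the calculation.

So I read the structures the same way. The reactant is `COc1ccccc1[C:2]1=[CH:3][CH2:4][S:8](=O)(=O)[CH2:5]1`. A five-membered ring holds C2, C3, C4, S8 and C5. S8 carries two oxygens. C2 carries a methoxyphenyl group. C4 and C5 are the two methylene carbons bonded to S8. C5 is bonded to C2, and C4 is bonded to C3.

Now the changes. C4-S8 breaks. C5-S8 breaks. C3-C2 drops to a single bond. C4-C3 rises to a double bond. C2-C5 rises to a double bond. The organic product is the diene `C=CC(=C)c1ccccc1OC`, and S8 leaves with its two oxygens.

The step drawn here, read from left to right, is a cheletropic loss of sulfur dioxide from a 3-sulfolene to a diene.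

Now the forecaster's line of thought. The forecaster reasoned that the barrier would depend mainly on the cost of stretching the two carbon-sulfur bonds. It reasoned that the release of sulfur dioxide would pay back part of that cost. The forecaster concluded with a figure for the barrier.

Next came the aryl group. The forecaster reasoned that the new C2-C5 double bond would be conjugated with the aromatic ring and stabilised by it. It inferred that C5-S8 should run ahead and be the longer of the two at the transition state. The forecaster expected C4-S8, on the unsubstituted side, to be the shorter one. Both distances should be stretched past a normal single bond and yet not be severed. That should put the transition state roughly midway along the path. The forecaster concluded with a figure for each distance.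

That gives me four things to check. I take the geometry to begin with, and the energy at the end.

The optimised reactant has C4-S8 measuring 1.84 Å at the reactant end of the path and C5-S8 measuring 1.83 Å.

Now I go to the saddle point. The calculation has C4-S8 measuring 2.48 Å at the transition state. The forecast of 2.35 Å for C4-S8 was 0.13 Å too short, which counts as a hit. The other breaking bond comes next, with C5-S8 measuring 2.14 Å. The forecast of 2.55 Å for C5-S8 was 0.41 Å too long. C5-S8 at the transition state, 2.14 Å, is shorter than C4-S8, 2.48 Å.

Distances alone leave the electrons out, so I turn to them. Bond orders are Wiberg bond orders in the IAO basis and charges are IAO charges, at B3LYP-D3(BJ)/def2-SVP. At the saddle point I find a C4-S8 bond order of 0.27 at the transition state and a C5-S8 bond order of 0.45. In the carbon frame I find a C4-C3 bond order of 1.46, a C2-C5 bond order of 1.28 and a C3-C2 bond order of 1.42.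

Now the sulfur atom. The calculation assigns a charge of 1.92 e on S8 at the reactant end of the path, and then a charge of 1.52 e on S8 at the transition state.

How far along is the step at its saddle point? C4-S8 has made 64% of its change in bond order. C5-S8 has made 43% of its change in bond order. At the transition state, C5-S8 is less advanced than C4-S8. The blind forecast that C5-S8 would run ahead and be the longer of the two does not hold. On average the two breaking bonds stand at 53% of their change in bond order at the transition state. The blind forecast that the transition state would be central holds: the saddle point is central.

That leaves the energy. Energies are given in free energy (harmonic, 1 atm) at ωB97X-D/def2-TZVP//B3LYP-D3(BJ)/def2-SVP in the gas phase, unless something else is named, and a barrier is counted from the reactant at its lowest located minimum. I settle the two ends of the step now. Between them stands a reaction energy in free energy (harmonic, 1 atm) between the separate, relaxed molecules of the two sides at ωB97X-D/def2-TZVP//B3LYP-D3(BJ)/def2-SVP in the gas phase that comes to 3.3 kcal/mol.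

One question remains: how high is the pass? The step costs a barrier of 33.0 kcal/mol in free energy (harmonic, 1 atm) above the reactant at its lowest located minimum at ωB97X-D/def2-TZVP//B3LYP-D3(BJ)/def2-SVP in the gas phase. The blind forecast of 32.0 kcal/mol for the barrier in free energy (harmonic, 1 atm) above the reactant at its lowest located minimum at ωB97X-D/def2-TZVP//B3LYP-D3(BJ)/def2-SVP in the gas phase was 1.0 kcal/mol too low, which counts as a hit.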